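Which bonds change when this hydroperoxide rearranges to its isomer, and what margin do I keep on the barrier of a further step like it?

Start from the drawing, `C[C@@H:5](O)[C@H:7](O)[C@@H:6](C)[O:9]O>>C[C@@H:5](O)[C@@H:6](C)[C@H:7](O)[O:9]O`, and from the groups on its reacting atoms. A carbon-carbon bond forms, a carbon-oxygen bond forms, a carbon-carbon bond breaks and a carbon-oxygen bond breaks: this pattern the step shares with the other members of its class, steps that start from one molecule, all from two public data sets, all recomputed at one level. Membership goes by the changing bonds and by which of them share an atom, not by what else the molecule bears; the largest member has 10 non-hydrogen atoms.

The reactant is one open chain of five carbons with a methyl group at each end, and C5, C7 and C6 are its inner atoms, in that order. C5 bears a hydroxyl group and a hydrogen. C7, the middle carbon, bears a hydroxyl group and a hydrogen. C6 bears a hydrogen and the hydroperoxy group, which is attached through O9.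

Four bonds change. C7-C5 breaks, and C6-O9 breaks as well. C6-C5 forms, and C7-O9 forms. At the saddle point the reacting atoms C5, C6, C7 and O9 form a ring of four atoms. The product, `C[C@@H:6]([C@H:7](O)[O:9]O)[C@@H:5](C)O`, is new in two places: C6 now bears C5, C7, a methyl group and a hydrogen, and is a branch point of the chain, and C7 now bears a hydroxyl group and the hydroperoxy group on the same carbon.

One level throughout, B3LYP-D3(BJ)/def2-SVP, gas phase, geometries and harmonic frequencies included; in this class one molecule passes through the saddle point; each barrier is taken from the minimum at the reactant end of the path. The zero-point energy is the vibrational energy left at absolute zero; the saddle point's share less the starting point's is added to the electronic barrier. -4.8 kcal/mol: that is the correction of this step, whose barrier is 80.1 kcal/mol in electronic energy and 75.3 kcal/mol with zero-point energy. Counted over 92 of the class's steps, the correction has a median of -4.3 kcal/mol; the middle four fifths reach from -5.2 kcal/mol to -3.1 kcal/mol; the step told here lies inside that range. An estimate for a further step of the class: its electronic barrier with 4.3 kcal/mol taken off, give or take 1.2 kcal/mol; at least four counted steps in five bear that out. The rule's answer for this step is 75.8 kcal/mol, the calculated barrier 75.3 kcal/mol; they part by 0.5 kcal/mol: inside the margin.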